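A: Read the bromo member as drawn: `C[B:9](C)[C@H:2]1[CH:1]=[CH:8][CH:3]=[C:4]1Br>>C[B:9](C)[C@@H:1]1[CH:2]=[C:4](Br)[CH:3]=[CH:8]1`. The dimethylboryl group sits on C2, a saturated ring carbon, and the bromine sits on C4, a ring neighbour of C2.
B: And the partner in the pair?
A: The difluoromethyl member, `C[B:9](C)[C@@H:2]1[CH:1]=[CH:8][CH:3]=[C:4]1C(F)F`, carries the difluoromethyl group on C4 in place of the bromine.
B: Which bonds change?
A: B9-C2 breaks and B9-C1 forms, while boron moves across to the other ring neighbour of C2. C2-C4 and C8-C3 rise to double bonds. C1-C8 and C3-C4 drop to single bonds.
B: Where does the varied group stand relative to all that?
A: It stands on C4, next to C2, the carbon that boron leaves.
B: What would one expect from the structures alone?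
A: The forecaster pictured boron above the C1-C2 edge at the transition state. It reasoned that the ring would then carry a partial negative charge. It reasoned that groups drawing density from the ring should lower the barrier. Bromine was thought to return some density through its lone pairs. The difluoromethyl group was thought to withdraw with nothing returned. The forecaster reasoned as well that boron moving away from the larger difluoromethyl group should bring more relief. The forecaster expected the difluoromethyl member to have the lower barrier, and it guessed a definite size for the gap. Energies are given in electronic energy at ωB97M-V/def2-TZVP//B3LYP-D3(BJ)/def2-SVP in the gas phase, unless something else is named, and a barrier is counted from the reactant at its lowest located minimum. On the order of the two members, the blind forecast that the difluoromethyl member would have the lower barrier does not hold: the barrier in electronic energy above the reactant at its lowest located minimum at ωB97M-V/def2-TZVP//B3LYP-D3(BJ)/def2-SVP in the gas phase for the difluoromethyl member, 5.8 kcal/mol, is higher than that for the bromo member, 4.3 kcal/mol.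
B: And from one member to the other?
A: The barrier in electronic energy above the reactant at its lowest located minimum at ωB97M-V/def2-TZVP//B3LYP-D3(BJ)/def2-SVP in the gas phase of the difluoromethyl member lies 1.5 kcal/mol above that of the bromo member. For the size of that gap, the blind forecast of 1.5 kcal/mol for the gap by which the difluoromethyl member would lie below the other, both barriers taken in electronic energy above the reactant at its lowest located minimum at ωB97M-V/def2-TZVP//B3LYP-D3(BJ)/def2-SVP in the gas phase, came out 3.0 kcal/mol too large.
B: Then to the two transition states. Which measures do we use?
A: The bond orders are of Wiberg's kind, in the IAO basis and the charges are IAO charges, at B3LYP-D3(BJ)/def2-SVP. In the optimised structures, on average the two forming and breaking bonds stand at 52% of their change in bond order at the transition state of the bromo member, while on average the two forming and breaking bonds stand at 57% of their change in bond order at the transition state of the difluoromethyl member.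
B: Where does that put the saddle point along the step?
A: The transition state is central in both members.
B: What charges sit on B9, C2 and C1, and how evenly do the bonds change?
A: The two members are about the same in the charge on B9, the charge on C2, the charge on C1 and the synchronicity, all at the transition state.
B: Where does each step end?
A: The reaction energy in electronic energy between the separate, relaxed molecules of the two sides at ωB97M-V/def2-TZVP//B3LYP-D3(BJ)/def2-SVP in the gas phase for the difluoromethyl member, 2.1 kcal/mol, is higher than that for the bromo member, 1.0 kcal/mol.
B: And the barriers at the level of the geometries?
A: The barrier in electronic energy above the reactant at its lowest located minimum at B3LYP-D3(BJ)/def2-SVP in the gas phase for the difluoromethyl member, 7.1 kcal/mol, is higher than that for the bromo member, 4.7 kcal/mol.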